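What could the forecaster see, and what not? It had the drawing of the step, the list of bonds that change, the level and the medium. It had no number of any kind: no energy, no distance, no bond order. The step it looked at is `C[N:5]=[N+:7]=[N-:3].C[C:9](C)=[CH:6]C1CCC1>>C[N:5]1[N:7]=[N:3][C@H:6](C2CCC2)[C:9]1(C)C`. As drawn, from left to right, this step is a 1,3-dipolar cycloaddition of an azide to an alkene. Partner A is `C[N:5]=[N+:7]=[N-:3]`, which bears N3, N5 and N7, and partner B is `C[C:9](C)=[CH:6]C1CCC1`, which bears C6 and C9.

What does the drawing itself settle? N7 stands between N5 and N3, and N5 carries a methyl group. C9 bears two methyl groups, and C6 bears a hydrogen and a cyclobutyl group. Two bonds form, N5-C9 and N3-C6. The product holds a new ring of five atoms, with three nitrogens in a row. How long the new bonds are at the saddle point, how high that point lies and where it sits on the path are all absent from the drawing, and each of them has to be reasoned out or computed.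

The forecaster reasoned that partner A would have to pay for bending into the cyclic shape. It expected partner B to react slowly, with three alkyl groups on its double bond. It guessed a figure for the barrier from those two thoughts. The forecaster expected N5-C9 to be the longer forming bond, since the methyl-bearing nitrogen and the carbon with two methyl groups should approach reluctantly. It expected N3-C6 to be the shorter of the two. The forecaster concluded that the transition state would be central, since the distortion would come before bonding begins.

Now the calculation, and the plainest question comes before any other: does one saddle point link the two sides? The optimised structure has a single imaginary frequency of 366i cm-1. Along the path the bonds change in one stage. Which bonds carry that mode? Of the stretching of the two forming bonds in the imaginary mode, N5-C9 makes up 42%. Of the stretching of the two forming bonds in the imaginary mode, N3-C6 makes up 58%.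

How long are these bonds at the saddle point? The optimised geometry has N5-C9 measuring 2.21 Å at the transition state. The forecast of 2.40 Å for N5-C9 is 0.19 Å longer than the calculated value. The second forming bond appears with N3-C6 measuring 2.14 Å. The forecast of 2.15 Å for N3-C6 is 0.01 Å longer than the calculated value and counts as a hit. What distances must they reach? The closed ring has N5-C9 measuring 1.48 Å at the product end of the path and N3-C6 measuring 1.48 Å.

What does it cost to reach the saddle point? A figure needs a convention behind it. Unless something else is named, an energy here is an electronic energy at ωB97M-V/def2-TZVP on geometries from B3LYP-D3(BJ)/def2-SVP in the gas phase and a barrier is counted from the separated molecules. The climb comes out as a barrier of 20.4 kcal/mol at ωB97M-V/def2-TZVP//B3LYP-D3(BJ)/def2-SVP in the gas phase, in electronic energy, above the separated molecules. The blind forecast of 24.0 kcal/mol for the barrier in electronic energy above the separated molecules at ωB97M-V/def2-TZVP//B3LYP-D3(BJ)/def2-SVP in the gas phase lies 3.6 kcal/mol over the calculated value. And what does the whole step release? For the two sides the calculation arrives at a reaction energy of -33.5 kcal/mol at ωB97M-V/def2-TZVP//B3LYP-D3(BJ)/def2-SVP in the gas phase, in electronic energy, between the separate, relaxed molecules of the two sides.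

Which pair of frontier orbitals stands closer? Partner A offers the HOMO of partner A at -7.0 eV at B3LYP-D3(BJ)/def2-SVP and the LUMO of partner A at -0.8 eV at B3LYP-D3(BJ)/def2-SVP. Partner B offers the HOMO of partner B at -6.3 eV at B3LYP-D3(BJ)/def2-SVP and the LUMO of partner B at 0.5 eV at B3LYP-D3(BJ)/def2-SVP. The gap from the HOMO of partner A to the LUMO of partner B at B3LYP-D3(BJ)/def2-SVP, 7.5 eV, is larger than the gap from the HOMO of partner B to the LUMO of partner A at B3LYP-D3(BJ)/def2-SVP, 5.5 eV.

One question stays open: where on the path does the saddle point lie? Distances alone leave that unanswered, and bond orders and charges have to be brought in. Charges are IAO charges and bond orders are Wiberg bond orders in the IAO basis, at B3LYP-D3(BJ)/def2-SVP. For N5 the path runs from a charge of -0.29 e on N5 at the reactant end of the path to a charge of -0.22 e on N5 at the transition state. On C9 it runs from a charge of 0.03 e on C9 at the reactant end of the path to a charge of 0.07 e on C9 at the transition state. What of the new bonds themselves? The saddle point carries an N5-C9 bond order of 0.28 and an N3-C6 bond order of 0.36. Inside the partners the same geometry shows an N5-N7 bond order of 1.43, a C9-C6 bond order of 1.49 and an N7-N3 bond order of 2.06. How do the forming bonds stand against their final values? N5-C9 has covered 30% of the way to its product bond order, and N3-C6 has covered 37% of the way to its product bond order. The two forming bonds have made 33% of their change in bond order on average, with a synchronicity of 0.90 at the transition state. The blind forecast that the transition state would be central does not hold: the saddle point is early.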